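What does swapping the dimethylcarbamoyl group for a 4-bromophenyl group do to this ring closure?

Start with the drawing, `FC(F)(F)/[CH:2]=[CH:7]/[CH:6]=[CH2:5].CN(C)C(=O)C[CH:9]=[O:1]>>CN(C)C(=O)C[C@H:9]1[CH2:5][CH:6]=[CH:7][C@@H:2](C(F)(F)F)[O:1]1`. The diene `FC(F)(F)/[CH:2]=[CH:7]/[CH:6]=[CH2:5]` has a trifluoromethyl group on its terminus C2, and its other terminus, C5, is a methylene end. The aldehyde `CN(C)C(=O)C[CH:9]=[O:1]` offers C9 and O1. Two bonds form, C5-C9 and C2-O1, and a six-membered ring containing oxygen closes. C6-C7 rises to a double bond, while C5-C6, C7-C2 and C9-O1 each drop to a single bond.

The group that varies sits on no reacting atom. It stands on the methylene attached to C9: a dimethylcarbamoyl group in this aldehyde, a 4-bromophenyl group in `O=CCc1ccc(Br)cc1`. The diene is common to both members.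

From the structures the forecaster expected electrons to flow from the aldehyde toward the diene end bearing the trifluoromethyl group, a premise that is probably mistaken, as the net flow in such reactions usually runs from the diene to the aldehyde. On that premise, the forecaster reasoned that the amide carbonyl would pull on the aldehyde and make O1 a poorer nucleophile toward C2. It thought the aryl ring would be mildly donating (probably a mistake, since across the methylene this ring is weakly withdrawing) and able to offer a soft stabilising contact with the diene. The forecaster thought a contact between the amide oxygen and the C9 region could recover part of the loss. The forecaster expected the 4-bromophenyl member to have the lower barrier, and it guessed a definite value for the gap.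

Here the level is ωB97M-V/def2-TZVP//B3LYP-D3(BJ)/def2-SVP in the gas phase, energies are told in electronic energy and a barrier is measured from the separated molecules, save where something else is named. Concerning the order of the two barriers, the blind forecast that the 4-bromophenyl member would have the lower barrier does not hold: the barrier in electronic energy above the separated molecules at ωB97M-V/def2-TZVP//B3LYP-D3(BJ)/def2-SVP in the gas phase for the 4-bromophenyl member, 24.6 kcal/mol, is higher than that for the dimethylcarbamoyl member, 23.5 kcal/mol. The blind forecast of 1.5 kcal/mol for the gap by which the 4-bromophenyl member would lie below the other, both barriers taken in electronic energy above the separated molecules at ωB97M-V/def2-TZVP//B3LYP-D3(BJ)/def2-SVP in the gas phase, came out 2.6 kcal/mol too large. The barrier in electronic energy above the separated molecules at ωB97M-V/def2-TZVP//B3LYP-D3(BJ)/def2-SVP in the gas phase of the 4-bromophenyl member lies 1.1 kcal/mol above that of the dimethylcarbamoyl member.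

Now look at the transition states. The charges are IAO charges and the bond orders are of Wiberg's kind, in the IAO basis, at B3LYP-D3(BJ)/def2-SVP. The changed group stands on the methylene beside C9. The bonds to ask about next are C5-C9 and then C2-O1. Taking these two forming bonds, at the transition state of the dimethylcarbamoyl member, C2-O1 is less advanced than C5-C9. Along the path, the transition state is central in both members. Across the pair, the two members are about the same in the mean share of their change in bond order that the two forming bonds have made, the charge on C5, the charge on C2, the charge on C9, the charge on O1 and the synchronicity, all at the transition state.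

Where the step ends, the reaction energy in electronic energy between the separate, relaxed molecules of the two sides at ωB97M-V/def2-TZVP//B3LYP-D3(BJ)/def2-SVP in the gas phase for the 4-bromophenyl member, -27.0 kcal/mol, is higher than that for the dimethylcarbamoyl member, -29.5 kcal/mol. Finally, from the method that gave the geometries, the barrier in electronic energy above the separated molecules at B3LYP-D3(BJ)/def2-SVP in the gas phase for the dimethylcarbamoyl member, 15.9 kcal/mol, is lower than that for the 4-bromophenyl member, 17.6 kcal/mol.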